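Look at what is drawn: `N#Cc1cccc([N:6]=[N+:5]=[N-:1])c1.C1C[CH:9]=[CH:2]O1>>N#Cc1cccc([N:6]2[N:5]=[N:1][C@H:2]3OCC[C@@H:9]23)c1`. Start with the azide. N6 carries the benzene ring, and a cyano group stands meta to the azide on that ring. N5 bears the formal plus charge and the terminal N1 the formal minus charge. Now the partner. Its alkene lies in a five-membered ring with one oxygen. C2 carries that ring oxygen directly, while C9 carries a methylene group of the ring.

What must change? N6-C9 forms and N1-C2 forms, and a new ring closes through N6, N5, N1, C2 and C9. As drawn, from left to right, this step is a 1,3-dipolar cycloaddition of an azide to an alkene.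

So how high is the barrier of this step? And when you quote "the barrier", which number do you mean? How far does it move from one kind of energy to the next? We need a convention: unless something else is named, an energy here is an electronic energy at ωB97M-V/def2-TZVP on geometries from B3LYP-D3(BJ)/def2-SVP in the gas phase and a barrier is counted from the separated molecules.

On that footing, the saddle point has a barrier of 19.6 kcal/mol above the separated molecules, in electronic energy at ωB97M-V/def2-TZVP//B3LYP-D3(BJ)/def2-SVP in the gas phase. Now bring in zero-point energy, and you read a barrier of 20.6 kcal/mol above the separated molecules, in electronic energy with zero-point energy at ωB97M-V/def2-TZVP//B3LYP-D3(BJ)/def2-SVP in the gas phase.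

What is the enthalpy of activation? It is the heat taken up at constant pressure on the way from the reactants to the saddle point. For this step you find a barrier of 20.0 kcal/mol above the separated molecules, in enthalpy at ωB97M-V/def2-TZVP//B3LYP-D3(BJ)/def2-SVP in the gas phase. A check on the geometry level: at B3LYP-D3(BJ)/def2-SVP in the gas phase, enthalpy in place of electronic energy moves the barrier, counted from the separated molecules, by 0.4 kcal/mol: the two values count as about the same.

And free energy? The saddle point now stands at a barrier of 33.5 kcal/mol above the separated molecules, in free energy (harmonic, 1 atm) at ωB97M-V/def2-TZVP//B3LYP-D3(BJ)/def2-SVP in the gas phase. At B3LYP-D3(BJ)/def2-SVP in the gas phase, free energy (harmonic, 1 atm) in place of electronic energy raises the barrier, counted from the separated molecules, by 13.9 kcal/mol.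

What about the treatment of low modes? Handle them after Grimme and you get a barrier of 34.4 kcal/mol above the separated molecules, in free energy (low modes after Grimme, 1 atm) at ωB97M-V/def2-TZVP//B3LYP-D3(BJ)/def2-SVP in the gas phase. At B3LYP-D3(BJ)/def2-SVP in the gas phase, free energy (low modes after Grimme, 1 atm) in place of electronic energy raises the barrier, counted from the separated molecules, by 14.8 kcal/mol.

Last, change the standard state. The harmonic treatment then gives a barrier of 31.7 kcal/mol above the separated molecules, in free energy (harmonic, 1 M) at ωB97M-V/def2-TZVP//B3LYP-D3(BJ)/def2-SVP in the gas phase. The Grimme treatment gives a barrier of 32.5 kcal/mol above the separated molecules, in free energy (low modes after Grimme, 1 M) at ωB97M-V/def2-TZVP//B3LYP-D3(BJ)/def2-SVP in the gas phase. At B3LYP-D3(BJ)/def2-SVP in the gas phase, free energy (harmonic, 1 M) in place of electronic energy raises the barrier, counted from the separated molecules, by 12.1 kcal/mol. Likewise, at B3LYP-D3(BJ)/def2-SVP in the gas phase, free energy (low modes after Grimme, 1 M) in place of electronic energy raises the barrier, counted from the separated molecules, by 12.9 kcal/mol.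

Where does the step lead? The path shows a -23.9 kcal/mol reaction energy between the minima at the two ends of the path, in electronic energy at B3LYP-D3(BJ)/def2-SVP in the gas phase. The step has a -28.6 kcal/mol reaction energy between the minima at the two ends of the path, in electronic energy at ωB97M-V/def2-TZVP//B3LYP-D3(BJ)/def2-SVP in the gas phase.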